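The groups around the reacting atoms stand out in `[H]/N=[C:8](\[N:2]=[C:5]=O)[N:4](C)C>>C[N:4](C)[C:5](=O)[N:2]=[C:8]=N`: C8 carries a dimethylamino group through N4, an imine nitrogen with its hydrogen, and N2, while N2 is doubly bonded to C5, the carbon of an isocyanate group. What changes in this step is this: a carbon-nitrogen bond forms, a carbon-nitrogen bond breaks, a carbon-nitrogen single bond becomes a double bond and a carbon-nitrogen double bond becomes a single bond; the class of this step holds steps that start from one molecule, taken from a public data set and computed anew, that share one pattern of such changes with it. Of a structure only the changing bonds, and which of them have an atom in common, decide on membership; 10 non-hydrogen atoms is the largest member's size. The reactant is a single open-chain molecule, and N2 is the atom that links its two carbons C5 and C8. N4 carries two methyl groups and no hydrogen, and it is bonded to C8 alone. C5 carries the oxygen by a double bond and has no other substituent beyond N2. N4 and C5 are separated in the drawing by C8 and N2. In this step the dimethylamino group passes from C8 to C5: N4-C5 forms and N4-C8 breaks. N2-C5 drops to a single bond and C8-N2 rises to a double bond. At the saddle point the reacting atoms N4, C5, N2 and C8 form a ring of four atoms. The product is an open-chain carbodiimide: C5 now bears N4 and N2 as a carbonyl carbon, and C8 bears two double bonds, one to N2 and one to the nitrogen with the hydrogen. Geometries from B3LYP-D3(BJ)/def2-SVP; on them electronic energies in the gas phase, barriers from the minimum at the reactant end of the path. The barrier of this step: 31.8 kcal/mol at B3LYP-D3(BJ)/def2-SVP; 29.8 kcal/mol at ωB97M-V/def2-TZVP; the move, -2.0 kcal/mol. Among the 116 steps of its class computed alike the median move is -1.3 kcal/mol; between -3.4 kcal/mol and +0.4 kcal/mol lie eight of ten: this step lies inside that span. The class moves by -1.3 kcal/mol in the median, by less than its allowance; on a single step the median may help or not; what carries over to a next step computed alike is the barrier at B3LYP-D3(BJ)/def2-SVP plus the class's median, with an allowance of 2.1 kcal/mol, as an estimate of the barrier at ωB97M-V/def2-TZVP: in the class itself that held for eight of ten or more of the steps. This step's own barriers, 31.8 kcal/mol at B3LYP-D3(BJ)/def2-SVP and 29.8 kcal/mol at ωB97M-V/def2-TZVP, differ by 2.0 kcal/mol; adding the median gives 30.5 kcal/mol and leaves 0.7 kcal/mol: within the allowance. This step is one of the 116 steps counted.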